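One glance at `CC(C)(C)[C:11]1=[C:8](C)[CH2:5][CH:9]=[CH:4][CH2:10]1>>CC(C)(C)[c:11]1[c:8](C)[cH:5][cH:9][cH:4][cH:10]1.[H][H]` and the first thought goes to the two hydrogens that leave. H5 sits on C5 and H10 sits on C10, on opposite sides of the six-membered ring. As drawn, from left to right, this step is a loss of dihydrogen from a cyclohexa-1,4-diene to an arene. The ring of the reactant has two drawn double bonds, C11-C8 and C9-C4. C11 carries the tert-butyl group and C8 the methyl group. The bond H10-H5 forms, while H10-C10 and C5-H5 break.

The forecaster reasoned that both carbon-hydrogen bonds would break in the same event that makes the new bond between the hydrogens. The forecaster thought the methyl and tert-butyl groups would do little to the barrier because they were placed away from the carbons losing hydrogen. It expected a barrier close to that of the unsubstituted parent. It reasoned that two strong carbon-hydrogen bonds had to stretch at once before the ring gained its full stabilisation. It thought the allowed orbital arrangement should ease that climb somewhat. The forecaster reasoned that the energy released on forming the arene would be largely paid back in trading two carbon-hydrogen bonds for one hydrogen-hydrogen bond. It concluded that the transition state should be central, roughly midway between the two ends. It pictured C5-H5 clearly stretched and H10-H5 already near its final distance.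

Now the calculation. Energies are given in electronic energy with zero-point energy at ωB97M-V/def2-TZVP//B3LYP-D3(BJ)/def2-SVP in the gas phase, unless something else is named, and a barrier is counted from the reactant at its lowest located minimum. The climb comes out as a 42.0 kcal/mol barrier in electronic energy with zero-point energy above the reactant at its lowest located minimum at ωB97M-V/def2-TZVP//B3LYP-D3(BJ)/def2-SVP in the gas phase. The blind forecast of 44.0 kcal/mol for the barrier in electronic energy with zero-point energy above the reactant at its lowest located minimum at ωB97M-V/def2-TZVP//B3LYP-D3(BJ)/def2-SVP in the gas phase came out 2.0 kcal/mol too high, which counts as a hit. Seen from the two ends of the reaction, the calculation gives a reaction energy in electronic energy with zero-point energy between the separate, relaxed molecules of the two sides at ωB97M-V/def2-TZVP//B3LYP-D3(BJ)/def2-SVP in the gas phase that comes to -7.3 kcal/mol.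

Next comes the saddle point itself. The optimised structure has a single imaginary frequency of 1427i cm-1, and the path has a single stage. A chemist reading this structure goes straight to the bonds to the departing hydrogens. The two carbon-hydrogen bonds stand as C5-H5 at 1.11 Å at the reactant end of the path and H10-C10 at 1.11 Å. Turning to the transition state, the structure has C5-H5 at 1.50 Å at the transition state, and the forecast of 1.40 Å for C5-H5 came out 0.10 Å too short, which counts as a hit. On the opposite side of the ring, H10-C10 at the transition state, 1.50 Å, and C5-H5, 1.50 Å, are about the same. Between the two hydrogens the structure has H10-H5 at 1.03 Å at the transition state. The forecast of 1.02 Å for H10-H5 came out 0.01 Å too short, which counts as a hit. The finished dihydrogen molecule has H10-H5 at 0.76 Å at the product end of the path.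

Now the electrons. By bond order is meant the Wiberg bond order in the IAO basis, by charge the IAO charge, at B3LYP-D3(BJ)/def2-SVP. The new bond shows H10-H5 with a bond order of 0.43 at the transition state. The bond order of H10-C10 at the transition state, 0.46, and that of C5-H5, 0.46, are about the same. The ring takes part too. On the C10 side of the ring sit C10-C11 with a bond order of 1.17 at the transition state and C10-C4 with a bond order of 1.20. On the C5 side sit C8-C5 with a bond order of 1.16 and C5-C9 with a bond order of 1.20. The two bonds drawn double in the reactant show C11-C8 with a bond order of 1.64 and C9-C4 with a bond order of 1.69.

Charges come next. The reacting carbon on one side has -0.24 e on C5 at the reactant end of the path and -0.16 e on C5 at the transition state. The hydrogen it gives up has 0.13 e on H5 at the reactant end of the path and 0.03 e on H5 at the transition state. The carbon opposite has -0.24 e on C10 at the reactant end of the path and -0.16 e on C10 at the transition state. Its hydrogen has 0.13 e on H10 at the reactant end of the path and 0.03 e on H10 at the transition state.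

Then the motion across the barrier. H10-H5 makes up 46% of the stretching of the three forming and breaking bonds in the imaginary mode, H10-C10 makes up 27% of the stretching of the three forming and breaking bonds in the imaginary mode, and C5-H5 makes up 27% of the stretching of the three forming and breaking bonds in the imaginary mode.

The remaining question is how far each bond has come. H10-H5 has made 43% of its change in bond order at the transition state. H10-C10 has made 50% of its change in bond order, and C5-H5 has made 51% of its change in bond order. C5-H5 and H10-C10 are about equally far along at the transition state, and along the path C5-H5 and H10-C10 change together. On average the three forming and breaking bonds stand at 48% of their change in bond order at the transition state, and the structure has a synchronicity of 0.94 at the transition state. The blind forecast that the transition state would be central holds: the transition state is central.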